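Notes on `C=C/C(C)=[C:4](\[NH+:6]1CCC1)[O-:2].[OH2:3]>>C=C/C(C)=[C:4](\[N:6]1CCC1)[OH:2].[OH2:3]`. Bonds to make: H6-O3 and O2-H3. Bonds to break: H6-N6 and O3-H3. Reading the drawing: on the left N6 carries H6 and a formal positive charge, while O2 carries a formal negative charge. On the right both formal charges are gone: N6 is a neutral ring nitrogen and O2 bears the former H3. O3 gives up H3 and takes H6, which leaves a molecule of the same kind as the one that came in.

The step drawn here, read from left to right, is a proton transfer step of an addition of a nitrogen nucleophile to a heterocumulene (the proton moves in the zwitterion over one relay molecule).

What I want pinned down: how high is the saddle point between these two ends, what happens to that height as each thermal term comes in, and from which zero is it counted?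

Working convention: the setting, unless another is named: electronic energy, ωB97M-V/def2-TZVP//B3LYP-D3(BJ)/ma-def2-SVP (with p functions on hydrogen), a conductor-like polarizable continuum model of water, with a barrier measured from the separated molecules; the geometries were optimised in that medium too.

Start with the bare number: the saddle point carries a barrier that comes to 6.6 kcal/mol in electronic energy above the separated molecules at ωB97M-V/def2-TZVP//B3LYP-D3(BJ)/ma-def2-SVP (with p functions on hydrogen) in a conductor-like polarizable continuum model of water. Zero-point energy is the vibrational energy a molecule keeps even in its lowest state. With that term in, the step has a barrier that comes to 6.0 kcal/mol in electronic energy with zero-point energy above the separated molecules at ωB97M-V/def2-TZVP//B3LYP-D3(BJ)/ma-def2-SVP (with p functions on hydrogen) in a conductor-like polarizable continuum model of water. Next on the ladder comes enthalpy, with a barrier that comes to 4.4 kcal/mol in enthalpy above the separated molecules at ωB97M-V/def2-TZVP//B3LYP-D3(BJ)/ma-def2-SVP (with p functions on hydrogen) in a conductor-like polarizable continuum model of water. Free energy is the next rung, where the step shows a barrier that comes to 16.8 kcal/mol in free energy (harmonic, 1 atm) above the separated molecules at ωB97M-V/def2-TZVP//B3LYP-D3(BJ)/ma-def2-SVP (with p functions on hydrogen) in a conductor-like polarizable continuum model of water. The treatment of the low modes brings a barrier that comes to 16.4 kcal/mol in free energy (low modes after Grimme, 1 atm) above the separated molecules at ωB97M-V/def2-TZVP//B3LYP-D3(BJ)/ma-def2-SVP (with p functions on hydrogen) in a conductor-like polarizable continuum model of water. Switching the standard state gives a barrier that comes to 14.9 kcal/mol in free energy (harmonic, 1 M) above the separated molecules at ωB97M-V/def2-TZVP//B3LYP-D3(BJ)/ma-def2-SVP (with p functions on hydrogen) in a conductor-like polarizable continuum model of water. With both switches on, the saddle point has a barrier that comes to 14.5 kcal/mol in free energy (low modes after Grimme, 1 M) above the separated molecules at ωB97M-V/def2-TZVP//B3LYP-D3(BJ)/ma-def2-SVP (with p functions on hydrogen) in a conductor-like polarizable continuum model of water.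

Every number so far starts from the separated molecules. The other zero is the complex that `C=C/C(C)=C(/[O-])[NH+]1CCC1` forms with `O`, the minimum at the reactant end of the path. There the saddle point has a barrier that comes to 9.4 kcal/mol in electronic energy above the complex of the two partners at ωB97M-V/def2-TZVP//B3LYP-D3(BJ)/ma-def2-SVP (with p functions on hydrogen) in a conductor-like polarizable continuum model of water. The free-energy counterpart is a barrier that comes to 7.5 kcal/mol in free energy (harmonic, 1 M) above the complex of the two partners at ωB97M-V/def2-TZVP//B3LYP-D3(BJ)/ma-def2-SVP (with p functions on hydrogen) in a conductor-like polarizable continuum model of water. How far apart do the two zeros lie? Counted from the complex of the two partners the barrier in electronic energy at B3LYP-D3(BJ)/ma-def2-SVP (with p functions on hydrogen) in a conductor-like polarizable continuum model of water is 3.6 kcal/mol higher than counted from the separated molecules. The depth of the complex is no sharp number here: in a double-zeta basis close partners borrow each other's basis functions, and that lowers both the complex and the transition state by a few kcal/mol against the separated molecules.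

Where does the step lead, with N6 neutral and the former H3 on O2? The path shows a reaction energy of -0.4 kcal/mol in electronic energy between the minima at the two ends of the path at B3LYP-D3(BJ)/ma-def2-SVP (with p functions on hydrogen) in a conductor-like polarizable continuum model of water. The step ends with a reaction energy of -1.9 kcal/mol in electronic energy between the minima at the two ends of the path at ωB97M-V/def2-TZVP//B3LYP-D3(BJ)/ma-def2-SVP (with p functions on hydrogen) in a conductor-like polarizable continuum model of water.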